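`N[C:2](=[O:4])[CH:9](N)[CH:6]=O`

Two carbonyl groups flank C9 in the reaction `N[C:2](=[O:4])[CH:9](N)[CH:6]=O>>N/[C:2]([O:4][CH:6]=O)=[CH:9]\N`: C2 is the carbon of a primary amide group, with O4 as its carbonyl oxygen, and C6 is the carbon of an aldehyde group. A class means here the same pattern of bonds that form, break or change their order, between the same elements; its members are steps of two public data sets, computed anew. The reactant is a chain of three carbons with C9 in the middle. C9 bears one hydrogen and one amino group, C2 bears a second amino group, and C6 bears one hydrogen and a carbonyl oxygen of its own. The four atoms C2, O4, C6 and C9 carry every change of the step. The two nitrogen atoms stay outside it, each amino group remaining on the carbon that holds it in the reactant, and no hydrogen changes its atom. One bond breaks: C9-C6, the link between the chain and the formyl group. One bond forms: C6-O4, which places that formyl group on the amide oxygen. C2-O4 drops to a single bond, and C9-C2 rises to a double bond. The point of attachment of the formyl group thus changes from C9 to O4, at the far end of the sequence C9, C2, O4. At the saddle point the reacting atoms form a ring of four atoms. New in the product is a carbon-carbon double bond with an amino group at each end, and O4 on C2 is now the ester oxygen of an enol formate. Counted from the minimum at the reactant end of the path: electronic energies, gas phase, geometries from B3LYP-D3(BJ)/def2-SVP throughout. 53.8 kcal/mol at B3LYP/def2-SVP, 54.1 kcal/mol at B3LYP-D3(BJ)/def2-SVP: this step's barrier moves by +0.3 kcal/mol between the two. Its class, 241 steps computed alike, has a median of +0.3 kcal/mol for that change, with eight of ten from -0.4 kcal/mol to +0.7 kcal/mol: this step lies inside that span. Between B3LYP/def2-SVP and B3LYP-D3(BJ)/def2-SVP the class's median move is small, +0.3 kcal/mol: on a next step of this class computed alike it is the allowance that counts: 0.7 kcal/mol around the barrier at B3LYP/def2-SVP with the median added, as in eight of ten or more of these steps. On this step itself 53.8 kcal/mol with the median added gives 54.1 kcal/mol, 0.0 kcal/mol from the 54.1 kcal/mol at B3LYP-D3(BJ)/def2-SVP: within that allowance; without the median added the miss is 0.3 kcal/mol; this step is one of the 241 steps counted.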